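`FC(F)(F)c1ccc([N:6]=[N+:3]=[N-:2])cc1.CO[CH:8]=[CH2:1]>>CO[C@@H:8]1[N:6](c2ccc(C(F)(F)F)cc2)[N:3]=[N:2][CH2:1]1`

`C[Si](C)(C)[N:6]=[N+:3]=[N-:2].CO[CH:8]=[CH2:1]>>CO[C@@H:8]1[N:6]([Si](C)(C)C)[N:3]=[N:2][CH2:1]1`

The two reactions drawn here belong to one class: read from left to right, each is a 1,3-dipolar cycloaddition of an azide to an alkene.

A single group changes between the two drawings, and it is the group on N6. The 4-(trifluoromethyl)phenyl member has a benzene ring there, bonded to N6 through one ring carbon, with the trifluoromethyl group on the ring carbon opposite that one. The trimethylsilyl member has a silicon atom there, bonded to N6 and carrying three methyl groups.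

Each azide is a chain of three nitrogens: N6 at the end that bears the group, N3 in the middle with a formal plus charge, and N2 at the bare end with a formal minus charge. The partner in both reactions is methyl vinyl ether, with a methoxy group on C8 and a double bond from C8 to the terminal methylene carbon C1.

Two bonds form, N6-C8 and N2-C1. C8-C1 drops to a single bond, and N6-N3 drops to a single bond. The changed group sits directly on N6, an atom that takes a new bond, and C8, the other atom of that bond, bears the methoxy group.

Each product is a triazoline, a five-membered ring of C8, N6, N3, N2 and C1, with its ring double bond between N3 and N2. C1 is now a ring methylene, and C8 carries a hydrogen and the methoxy group, drawn as one stereoisomer.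

Gaps of 1.0 kcal/mol or less are left uncalled; the zero of both barriers is the separated molecules; the geometries come from B3LYP-D3(BJ)/def2-SVP for both levels; all barriers here are electronic energies in the gas phase.

For the 4-(trifluoromethyl)phenyl member the barrier at B3LYP-D3(BJ)/def2-SVP is 11.8 kcal/mol, for the trimethylsilyl member it is 17.1 kcal/mol, a gap of 5.3 kcal/mol with the 4-(trifluoromethyl)phenyl member as the lower.

The barriers at B3LYP-D3(BJ)/def2-TZVP are 15.6 kcal/mol for the 4-(trifluoromethyl)phenyl member and 21.7 kcal/mol for the trimethylsilyl member; between the two lies a gap of 6.1 kcal/mol, the 4-(trifluoromethyl)phenyl member being the lower.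

With the change of level the 4-(trifluoromethyl)phenyl member's barrier moves by +3.8 kcal/mol and the trimethylsilyl member's by +4.6 kcal/mol; taken as the trimethylsilyl member's barrier less the 4-(trifluoromethyl)phenyl member's, the gap is +5.3 kcal/mol at B3LYP-D3(BJ)/def2-SVP and +6.1 kcal/mol at B3LYP-D3(BJ)/def2-TZVP, a move of 0.8 kcal/mol.

Among 490 counted pairs that 505 reactions of the class form, by size, the median move is 4.1 kcal/mol for a barrier and 0.5 kcal/mol for a gap, and eight gaps of ten move by 1.0 kcal/mol or less; counted over the 278 pairs whose gap is called at B3LYP-D3(BJ)/def2-SVP: the same order at B3LYP-D3(BJ)/def2-TZVP in 234, the other order in none, too close to call in 44; the count takes in this pair too.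

When a further pair of the class is taken up, the gap at B3LYP-D3(BJ)/def2-TZVP is usually found within 1.0 kcal/mol of the gap at B3LYP-D3(BJ)/def2-SVP; a barrier by itself moves by 4.1 kcal/mol in the median, at least twice as far as a gap (0.5 kcal/mol); these numbers are on the change of level alone, not on how true either level is.

This pair's own move of the gap, 0.8 kcal/mol, lies within the 1.0 kcal/mol that covers eight cases of ten; the 4-(trifluoromethyl)phenyl member has the lower barrier at B3LYP-D3(BJ)/def2-SVP and at B3LYP-D3(BJ)/def2-TZVP alike: the order holds.

How often such an estimate holds was counted on some computed cases of the class; for further cases it may hold less often.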